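`C[CH:6](C)[N+:1](N)(CN)[O-:9]`

The bonds to settle are C6-O9 and C6-N1, in this reaction as drawn: `C[CH:6](C)[N+:1](N)(CN)[O-:9]>>C[CH:6](C)[O:9][N:1](N)CN`. The steps classed with this one are steps that start from one molecule, taken from a public data set and computed anew; they share one pattern of bonds with it: a carbon-oxygen bond forms and a carbon-nitrogen bond breaks. The class takes in which changing bonds share an atom and leaves out all else in a structure; in size the members go up to 10 non-hydrogen atoms.

What is the starting molecule? It is a neutral molecule that carries two formal charges: plus on N1 and minus on O9. N1 has four neighbours: C6, O9, the nitrogen of an amino group and the carbon of an aminomethyl group. The molecule holds three nitrogen atoms in all: N1, the amino nitrogen bonded directly to it, and the nitrogen at the end of the aminomethyl group.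

What sits at the other two reacting atoms? C6 is the central carbon of an isopropyl group. It bears two methyl groups and one hydrogen, and its fourth bond runs to N1. O9 is terminal: N1 is its one neighbour, and it bears no hydrogen.

Which bonds change, and where? C6 is the atom common to both. C6-N1 breaks and C6-O9 forms, in the same step, and reactant and product are isomers.

What is new in the product? The new bond C6-O9 gives O9 a second neighbour, the isopropyl carbon. O9 and N1 now bear no formal charge, and N1 has three neighbours.

Both barriers count from the minimum at the reactant end of the path, at B3LYP-D3(BJ)/def2-SVP, with geometries and harmonic frequencies of that level, as an ideal gas at 298.15 K and 1 atm; in this class one molecule passes through the saddle point. Three terms lead from the electronic barrier to the free energy of activation: zero-point energy, thermal enthalpy, and minus the temperature times the entropy, each as a change. In free energy the barrier of this step reads 57.9 kcal/mol, in electronic energy 60.9 kcal/mol: they differ by the correction, -3.0 kcal/mol. -0.7 kcal/mol is the entropy term by itself: translation and nearly all rotation of the single molecule carry through to the saddle point unchanged. Counted over 137 of the class's steps, the correction has a median of -2.3 kcal/mol; the middle four fifths reach from -3.4 kcal/mol to -0.6 kcal/mol; the step told here lies inside that range. Taking 2.3 kcal/mol off the electronic barrier of each of these steps gave the one in free energy to within 1.7 kcal/mol in at least four cases in five: the margin to keep. For this step the median correction gives 58.6 kcal/mol, the computed barrier 57.9 kcal/mol: a gap of 0.7 kcal/mol, inside the margin.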